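The bonds to make in `O=[S:7](C(F)F)C(F)F.N#Cc1cccc([C:1](=[O:6])[O:2][OH:9])c1>>O=[S:7](C(F)F)(C(F)F)=[O:9].N#Cc1cccc([C:1]([OH:6])=[O:2])c1` are S7-O9 and H9-O6, and the bonds to break are O9-H9 and O9-O2. O9 passes from O2 to S7, and H9 passes from O9 to O6. On the carbonyl carbon of the peracid, C1-O6 drops to a single bond and O2-C1 rises to a double bond. S7 starts with one oxo oxygen and two difluoromethyl groups, and it ends with two oxo oxygens beside those groups. The peracid group stands on a six-membered ring that also bears a cyano group, and one ring carbon lies between the two substituted carbons. Ring and cyano group are drawn alike on both sides. The step drawn here, read from left to right, is an oxidation of a sulfoxide to a sulfone by a peracid. The barrier is computed for the neutral sulfoxide and the neutral peracid in the gas phase, so it gives no rate, and this step alone does not show how a sulfoxide compares with its sulfide.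

The saddle point and the minima on both sides were optimised at B3LYP-D3(BJ)/def2-SVP in the gas phase, and every other level here is a single point on those geometries. How high is the barrier to this transfer of O9 and H9, what is the reaction energy, and how far do these numbers differ from one level to the next? What follows is electronic energy at B3LYP-D3(BJ)/def2-SVP in the gas phase, with each barrier counted from the separated molecules, wherever nothing else is named. Starting from the level of the geometry, the calculation gives a 10.9 kcal/mol barrier at B3LYP-D3(BJ)/def2-SVP in the gas phase, in electronic energy, above the separated molecules. The overall step carries a -48.7 kcal/mol reaction energy at B3LYP-D3(BJ)/def2-SVP in the gas phase, in electronic energy, between the separate, relaxed molecules of the two sides.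

Next comes a single point with another basis set, on the structures already in hand. The saddle point now comes out with a 13.5 kcal/mol barrier at B3LYP-D3(BJ)/def2-TZVP//B3LYP-D3(BJ)/def2-SVP in the gas phase, in electronic energy, above the separated molecules. For the overall step, the figure is a -62.9 kcal/mol reaction energy at B3LYP-D3(BJ)/def2-TZVP//B3LYP-D3(BJ)/def2-SVP in the gas phase, in electronic energy, between the separate, relaxed molecules of the two sides. Going from B3LYP-D3(BJ)/def2-SVP to B3LYP-D3(BJ)/def2-TZVP//B3LYP-D3(BJ)/def2-SVP, in electronic energy in the gas phase, raises the barrier, counted from the separated molecules, by 2.6 kcal/mol.

The remaining level differs in both functional and basis set, and its single points stand on those structures as well. Here the saddle point carries a 14.2 kcal/mol barrier at B3LYP/6-31G(d)//B3LYP-D3(BJ)/def2-SVP in the gas phase, in electronic energy, above the separated molecules. The overall step comes to a -50.3 kcal/mol reaction energy at B3LYP/6-31G(d)//B3LYP-D3(BJ)/def2-SVP in the gas phase, in electronic energy, between the separate, relaxed molecules of the two sides. Going from B3LYP-D3(BJ)/def2-SVP to B3LYP/6-31G(d)//B3LYP-D3(BJ)/def2-SVP, in electronic energy in the gas phase, raises the barrier, counted from the separated molecules, by 3.3 kcal/mol.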